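`CC([n:4]1nc(-c2ccccc2)[cH:5][c:9]1-[c:3]1[cH:6]n(-c2ccccc2)n[c:7]1-[c:10]1ccc(OCc2ccccc2)c[cH:11]1)=[O:8]`

You asked how the two rings of this molecule get past each other, and the answer starts with the groups beside C9-C3: an acetyl group on one pyrazole ring and a benzyloxyphenyl group on the other, with a phenyl group out at the far edge of each ring. Here is the whole molecule: `CC([n:4]1nc(-c2ccccc2)[cH:5][c:9]1-[c:3]1[cH:6]n(-c2ccccc2)n[c:7]1-[c:10]1ccc(OCc2ccccc2)c[cH:11]1)=[O:8]`

What happens here is the passage of two joined aromatic rings through one plane. Trace the labels with me. C9 belongs to the pyrazole that carries the acetyl group, and it sits between N4 and C5; C3 belongs to the second pyrazole, and it sits between C6 and C7. Next to the axis, N4 bears an acyl carbon, C5 bears a hydrogen, C7 bears an aryl ring and C6 bears a hydrogen. The oxygen of the acetyl group is O8, the hydrogen on C5 is H5, the hydrogen on C6 is H6, and C10 is the ring carbon that joins the benzyloxyphenyl group to C7. A neural network potential named OrbMol v2 supplied the coordinates and energies.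

Now put to the drawing what it leaves open. Which atoms meet when the rings pass through the plane? How far apart do the ring planes stand at each of the three points? What comes near what at the top? Does anything besides the two pyrazoles move? What does the passage cost?

In the flat form N4 lines up with C6, and C5 with C7. At the top the angle between the two ring planes comes to 2°; it is about 45° at the outset and about 35° at the finish. The dihedral angle N4-C9-C3-C7 is -179° at the top. C9-C3 comes to 1.47 Å at the top, against 1.46 Å at the outset and 1.46 Å at the finish. Where N4 passes C6, O8···H6 closes to 2.04 Å at the top. Where C5 passes C7, H5···C10 closes to 2.38 Å at the top. The group joined through C7-C10 turns as well.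

The potential approximates ωB97M-V/def2-TZVPD. That leaves the last of your questions, the energies at these three points. The zero is the first minimum, with gas-phase electronic energy, except where stated. The climb from the outset to the top costs a barrier of 2.6 kcal/mol in electronic energy. The barrier rests on a single initial conformer. That same climb carries 3.8 kcal/mol as the free energy of activation at 298 K (Grimme's treatment of low modes). The end lies at 0.6 kcal/mol in electronic energy against the start, which counts as level. The free energy of the step at 298 K comes to 0.7 kcal/mol. Only this passage was computed, not the one that brings N4 past C7.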